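A: Every bond, the fused core and the methylpyridyl group stay as they are on both sides of this step.

B: Here is the molecule: `[n:5]1cc2c(-c3cnccc3C)cc[n:4][c:6]2[n:1]1-[c:3]1[cH:2]cc(c[c:8]1[Cl:7])F`.

A: The ring on N1, with its chlorine and its fluorine, turns on N1-C3, and the methylpyridyl group sits far away on the six-membered half of the fused core.

B: The motion is the passage of two linked aromatic rings through one plane.

A: Around N1-C3, C8 bears a chlorine, C2 bears a hydrogen, C6 belongs to a fused ring and N5 is bare.

B: The neural network potential OrbMol v2 provided coordinates and energies.

A: The forecaster, given only the drawing and the motion, saw that the heterocycle held no hydrogen beside this bond and that its five-membered ring splayed its substituents outward, and judged the crowding mild next to a biaryl of two six-membered rings. In the flat form, H2 was thought to point toward the N4 region and to feel a weak attraction to the lone pair there, a help to flatness. The chlorine against N5 was taken as the real cost, with contact repulsion joined by repulsion between lone pairs, though the wide exterior angle of the five-membered ring was thought to keep that cost moderate. Conjugation between the nitrogen and the aryl ring pulled toward flatness, yet the forecaster let the chlorine win and pictured a clearly twisted minimum, neither coplanar nor perpendicular. The para fluorine and the distant methylpyridyl group were set aside as having almost no effect. Passage through the plane was imagined to compress chlorine against N5 while the angles at C3 and N1 opened, and regained conjugation and the H2 contact were taken to offset much of the repulsion, leaving a small penalty.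

B: How far does the ring turn?

A: The angle between the two ring planes goes from about 75° in the first minimum to 0° at the saddle and to about 75° in the second minimum. The forecast of 50° for the twist at the start was about 25° too narrow.

B: Which reference stands behind these numbers?

A: The potential was trained to match ωB97M-V/def2-TZVPD.

B: What meets what on the way through?

A: Going through the plane brings C6 past C2 and N5 past C8. Where C6 passes C2, the nearest approach is N4···H2 at 2.10 Å.

B: On the edge where N5 faces C8, the closest contact at the transition state is N5···Cl7 at 2.85 Å. The torsion angle C6-N1-C3-C8 measures 180° at the saddle.

A: The angle N1-C3-C8 runs from 121° through 124° in the transition structure to 121°. At the saddle point N1-C3 reads 1.43 Å; it is 1.42 Å in the first minimum and 1.42 Å in the second minimum.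

B: And the energy?

A: Barriers start from the starting form, as gas-phase electronic energy. The passage costs a 6.5 kcal/mol barrier. The path was traced from one initial conformer. The end lies at 0.2 kcal/mol against the start, which counts as level.

B: For the barrier the guess was 2.6 kcal/mol, 3.9 kcal/mol too low. Only this passage was computed, not the one that brings C6 past C8.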